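The bonds to make and break, read from `C[C:5](=[CH2:7])[CH2:6][S@@:1](C)=[N:4]C(=O)C1CCC1>>C[C:5]([CH2:7][N:4](C(=O)C1CCC1)[S:1]C)=[CH2:6]`, are C7-N4 and C6-S1. The step drawn here, read from left to right, is a [2,3] rearrangement of an allyl sulfilimine to an N-allyl sulfenamide. On the left stands one neutral molecule. S1 carries a methyl group, is drawn as a stereocentre and has a double bond to N4, and N4 bears a cyclobutanecarbonyl group. The allyl chain is bound to S1 through its methylene carbon C6. C6 leads to C5, which bears a methyl group, and C5 is doubly bonded to the methylene end C7. On the right stands one neutral molecule again, made of the same atoms. C7-N4 forms, a new bond from the nitrogen to the carbon that was the alkene end on the left. C6-S1 breaks, and the chain now hangs on nitrogen by its other end. C5-C6 rises to a double bond and C7-C5 drops to a single bond, which makes C6 the methylene end of the new alkene. Sulfur and nitrogen remain joined, and the link between them is drawn single on the right. S1 carries no stereo mark there and is bound to two atoms, its methyl carbon and N4. Throughout this class one molecule becomes another; both reaction energies are differences between the reactant and the product, each at its lowest located minimum, product side less reactant side; the geometries, the harmonic frequencies and the energies all come from one level, B3LYP-D3(BJ)/def2-SVP in the gas phase. In electronic energy the reaction energy is -30.2 kcal/mol, with zero-point energy -28.9 kcal/mol: this step's correction comes to +1.3 kcal/mol. Every vibration keeps some energy even at absolute zero, its zero-point energy, and the correction is the change of that energy; no molecule is gained or lost here, so the correction reflects stiffer or softer vibrations, not more or fewer of them. Over all 17,607 computed steps in which one molecule becomes another, whatever their class, none larger than 26 non-hydrogen atoms, the corrections have their median at 0.0 kcal/mol; -0.9 kcal/mol to +1.9 kcal/mol holds four in five; for a step whose class is not counted, that gives the rule by the count of molecules: the electronic reaction energy as it stands, margin 1.9 kcal/mol. Taken by itself, this class has 70 counted steps with a median correction of +1.1 kcal/mol, and +0.6 kcal/mol to +1.3 kcal/mol holds four in five; the step told here stands at the upper end of that range. With the class known, add 1.1 kcal/mol to a further step's electronic reaction energy to get the one with zero-point energy, with a margin of 0.5 kcal/mol, that range's farthest reach from its median, which covers at least four in five of the counted steps; it is the correction's spread that the margin measures: how accurate the reaction energy is at this level is another matter. On this step the rule by the count of molecules adds nothing: -30.2 kcal/mol against -28.9 kcal/mol computed, 1.3 kcal/mol apart, inside the count's margin of 1.9 kcal/mol. By the class's rule the estimate is -30.2 kcal/mol plus 1.1 kcal/mol, or -29.1 kcal/mol: a gap of 0.2 kcal/mol to the computed -28.9 kcal/mol, inside that rule's margin of 0.5 kcal/mol; the nearer estimate is the class's. The def2-SVP basis is too small for the bonds of oxidised sulfur. With the geometries unchanged, a better level, ωB97M-V/def2-TZVP, gives this step an electronic reaction energy of -22.3 kcal/mol.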